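`Br[C:6]([CH:5]=[CH2:1])=[CH2:2].O=C1C[C:4](=[CH2:3])C(=O)O1`

Two bonds have to be made here, C1-C3 and C2-C4, and none is broken outright. The diene `[CH2:1]=[CH:5][C:6](=[CH2:2])Br` offers its two methylene ends, C1 and C2. The partner `[CH2:3]=[C:4]1CC(=O)OC1=O` offers its exocyclic double bond, C3-C4, which drops to a single bond. Inside the diene, C1-C5 drops to a single bond, and so does C6-C2, while C5-C6 rises to a double bond. The bromine stays on C6 throughout. C4 already belongs to the five-membered anhydride ring, so the product `O=C1C[C@:4]2([CH2:3][CH2:1][CH:5]=[C:6](Br)[CH2:2]2)C(=O)O1` is a spiro compound with C4 as the shared atom. With labels, the whole step is `Br[C:6]([CH:5]=[CH2:1])=[CH2:2].O=C1C[C:4](=[CH2:3])C(=O)O1>>O=C1C[C@:4]2(C(=O)O1)[CH2:2][C:6](Br)=[CH:5][CH2:1][CH2:3]2`.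

At the saddle point the reacting atoms form a ring of six atoms, and the arrangement found is the endo one. The saddle point and the minima on both sides of it were optimised at B3LYP-D3(BJ)/def2-SVP in the gas phase. Each of the remaining levels is a single point on those structures.

What has to be fixed before any energy means something? A convention: barriers are counted from the separated molecules; unless something else is named they are given in electronic energy, in the gas phase, at B3LYP-D3(BJ)/def2-SVP.

How high is the barrier at the level that produced the structures? The calculation finds a 10.8 kcal/mol barrier in electronic energy above the separated molecules at B3LYP-D3(BJ)/def2-SVP in the gas phase. What does the step release there? The same treatment yields a reaction energy in electronic energy between the separate, relaxed molecules of the two sides at B3LYP-D3(BJ)/def2-SVP in the gas phase that comes to -47.3 kcal/mol.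

How firmly does that barrier stand once the level is exchanged? Keep the basis set and take the other functional. The single points then give a 9.3 kcal/mol barrier in electronic energy above the separated molecules at PBE0-D3(BJ)/def2-SVP//B3LYP-D3(BJ)/def2-SVP in the gas phase. As for the difference, going from B3LYP-D3(BJ)/def2-SVP to PBE0-D3(BJ)/def2-SVP//B3LYP-D3(BJ)/def2-SVP, in electronic energy in the gas phase, lowers the barrier, counted from the separated molecules, by 1.6 kcal/mol. For the two sides of the step there is a reaction energy in electronic energy between the separate, relaxed molecules of the two sides at PBE0-D3(BJ)/def2-SVP//B3LYP-D3(BJ)/def2-SVP in the gas phase that comes to -57.7 kcal/mol.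

And with the other basis set under that second functional? Here the result is a 12.1 kcal/mol barrier in electronic energy above the separated molecules at PBE0-D3(BJ)/def2-TZVP//B3LYP-D3(BJ)/def2-SVP in the gas phase. Beside it stands a reaction energy in electronic energy between the separate, relaxed molecules of the two sides at PBE0-D3(BJ)/def2-TZVP//B3LYP-D3(BJ)/def2-SVP in the gas phase that comes to -51.4 kcal/mol. Held against the level of the geometries, going from B3LYP-D3(BJ)/def2-SVP to PBE0-D3(BJ)/def2-TZVP//B3LYP-D3(BJ)/def2-SVP, in electronic energy in the gas phase, raises the barrier, counted from the separated molecules, by 1.3 kcal/mol.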